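Which groups sit on or next to the reacting atoms of `C[C:9]#[N+:6][N-:2]c1ccccc1.C[C:8]#[C:7]CO>>C[c:9]1[n:6][n:2](-c2ccccc2)[c:8](C)[c:7]1CO`? In the first reactant, C9 carries a methyl group and N2 carries a phenyl group, while N6 stands between them and carries no group. In the second reactant, C8 carries a methyl group and C7 carries a hydroxymethyl group.

The step drawn here, read from left to right, is a 1,3-dipolar cycloaddition of a nitrile imine to an alkyne.

What is each molecule as drawn? The first reactant has a linear-drawn chain of three atoms, C9, N6 and N2, with a triple bond C9-N6 and a single bond between the two nitrogens. Its formal charges are plus on N6 and minus on N2. The second reactant is an alcohol with an internal triple bond, C7-C8, and its hydroxyl group stands on the methylene carbon attached to C7. The product is a pyrazole, a five-membered ring of two adjacent nitrogens and three carbons, with a phenyl group, two methyl groups and a hydroxymethyl group as its substituents.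

Which bonds are new on the product side? C9-C7 forms, joining the methyl-bearing carbon of the first reactant to the hydroxymethyl-bearing carbon of the alkyne. N2-C8 forms, joining the phenyl-bearing nitrogen to the methyl-bearing carbon of the alkyne.

Which bonds are gone? The two triple bonds are gone: C9-N6 and C7-C8 are double bonds in a Kekulé drawing of the ring. The formal charges on N6 and N2 are gone as well, and the product is drawn neutral at every atom.

The energies are electronic, in the gas phase; both levels are run on one set of geometries, from B3LYP-D3(BJ)/def2-SVP; by reaction energy is meant the difference between the separate, relaxed molecules of the two sides. For this step the calculation gives a reaction energy of -95.7 kcal/mol at B3LYP/def2-SVP and of -105.3 kcal/mol at B3LYP-D3(BJ)/def2-SVP; the shift is -9.6 kcal/mol. In this class, with 384 steps counted, the same change of level shifts the reaction energy by -7.7 kcal/mol in the median, by -9.7 kcal/mol to -5.3 kcal/mol in eight of ten; this step, one of those counted, lies inside that span. For a further step in this class, the class's rule gives its reaction energy at B3LYP-D3(BJ)/def2-SVP as the one at B3LYP/def2-SVP less 7.7 kcal/mol, with a margin of 2.4 kcal/mol, as far as that span reaches from the median; such a margin covers the move from one level to the other and says nothing of the error left at the second. Applied to this step, the rule turns -95.7 kcal/mol into -103.4 kcal/mol (less 7.7 kcal/mol); the value computed at B3LYP-D3(BJ)/def2-SVP is -105.3 kcal/mol; 1.9 kcal/mol apart, inside the margin.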